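Before any number is quoted, what has to happen to the atoms? In `[CH2:1]=[N+:2]=[N-:5].CC[C:6]#[C:3]C(=O)OC>>CC[C:6]1=[C:3](C(=O)OC)[CH2:1][N:2]=[N:5]1`, C1-C3 forms and N5-C6 forms, and the drawn product `CC[C:6]1=[C:3](C(=O)OC)[CH2:1][N:2]=[N:5]1` has a ring of five atoms. The triple bond C3-C6 of `CC[C:6]#[C:3]C(=O)OC` drops to a double bond, and C1-N2 of `C=[N+]=[N-]` drops to a single bond. The ester group stands on C3 and the ethyl group on C6.

How high does the saddle point lie, and what does such a height mean? A height needs a convention, and here the level is ωB97M-V/def2-TZVP//B3LYP-D3(BJ)/def2-SVP in the gas phase and the energies are given in electronic energy, unless something else is named; a barrier is counted from the separated molecules. On those terms the calculation finds a barrier of 14.0 kcal/mol in electronic energy above the separated molecules at ωB97M-V/def2-TZVP//B3LYP-D3(BJ)/def2-SVP in the gas phase.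

That is the bare electronic figure. What does the vibrational ground state do to it? The next kind of energy is a barrier of 15.4 kcal/mol in electronic energy with zero-point energy above the separated molecules at ωB97M-V/def2-TZVP//B3LYP-D3(BJ)/def2-SVP in the gas phase. What of the thermal terms? The computed answer is that going from electronic energy to enthalpy at B3LYP-D3(BJ)/def2-SVP in the gas phase moves the barrier, counted from the separated molecules, by 0.6 kcal/mol, which counts as about the same. The enthalpy version itself is a barrier of 14.7 kcal/mol in enthalpy above the separated molecules at ωB97M-V/def2-TZVP//B3LYP-D3(BJ)/def2-SVP in the gas phase.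

Two molecules become one species at the saddle point. How does the free energy count that? For the same saddle point one obtains a barrier of 27.0 kcal/mol in free energy (harmonic, 1 atm) above the separated molecules at ωB97M-V/def2-TZVP//B3LYP-D3(BJ)/def2-SVP in the gas phase. Does the handling of the soft vibrations matter? With them treated differently the result is a barrier of 27.3 kcal/mol in free energy (low modes after Grimme, 1 atm) above the separated molecules at ωB97M-V/def2-TZVP//B3LYP-D3(BJ)/def2-SVP in the gas phase.

A free energy also carries a reference concentration. The standard state used for dissolved species takes each of them at one mole per litre, whereas the gas convention takes each at one atmosphere of pressure. Changing this reference leads to a barrier of 25.1 kcal/mol in free energy (harmonic, 1 M) above the separated molecules at ωB97M-V/def2-TZVP//B3LYP-D3(BJ)/def2-SVP in the gas phase. With both changes made, the figure is a barrier of 25.4 kcal/mol in free energy (low modes after Grimme, 1 M) above the separated molecules at ωB97M-V/def2-TZVP//B3LYP-D3(BJ)/def2-SVP in the gas phase.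

Now the kind of energy is held fixed and the method is varied on frozen geometries. What does each method return? Side by side, with the saddle point and the minima on both sides kept as optimised at B3LYP-D3(BJ)/def2-SVP, the barrier in electronic energy above the separated molecules in the gas phase comes to 10.3 kcal/mol at B3LYP-D3(BJ)/def2-SVP, 9.0 kcal/mol at B3LYP-D3(BJ)/6-31G(d), 13.1 kcal/mol at B3LYP-D3(BJ)/def2-TZVP, 13.4 kcal/mol at ωB97X-D/def2-SVP and 14.0 kcal/mol at ωB97M-V/def2-TZVP. How does each stand against the method that produced the geometries? For the other small basis, set against B3LYP-D3(BJ)/def2-SVP, B3LYP-D3(BJ)/6-31G(d)//B3LYP-D3(BJ)/def2-SVP lowers the barrier, counted from the separated molecules, by 1.3 kcal/mol, both in electronic energy in the gas phase. For the triple-zeta basis with the same functional, set against B3LYP-D3(BJ)/def2-SVP, B3LYP-D3(BJ)/def2-TZVP//B3LYP-D3(BJ)/def2-SVP raises the barrier, counted from the separated molecules, by 2.9 kcal/mol, both in electronic energy in the gas phase. For the other functional in the same basis, set against B3LYP-D3(BJ)/def2-SVP, ωB97X-D/def2-SVP//B3LYP-D3(BJ)/def2-SVP raises the barrier, counted from the separated molecules, by 3.1 kcal/mol, both in electronic energy in the gas phase.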